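Bonds first: which ones have to be made and broken in `O=C1CCC[CH2:6][C@H:1]1[O:7][CH:8]=[O:9]>>[OH:9][CH:8]=[O:7].O=C1CCC[CH:6]=[CH:1]1`? The step drawn here, read from left to right, is an ester pyrolysis (syn elimination of an acid from a carboxylic or carbonic ester). You make one new bond, H6-O9, and you break two, H6-C6 and C1-O7. Three further bonds change as drawn: C6-C1 rises to a double bond, O7-C8 rises to a double bond, and C8-O9 drops to a single bond.

Now read the reactant, `[O:9]=[CH:8][O:7][C@@H:1]1[CH2:6]CCCC1=O`. What is it? It is a cyclohexanone, a ring of six carbons, with a formate ester on C1, the ring carbon bonded to the ketone carbon. What does C1 carry? It is a stereocentre and bears one hydrogen, O7 and its two ring neighbours. O7 is the single-bonded oxygen of the ester and links C1 to C8. C8 bears a hydrogen of its own and the double-bonded oxygen O9.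

Where is H6? You find it on C6, the other ring neighbour of C1, a methylene carbon with two hydrogens. Which atoms take part, then? H6, C6, C1, O7, C8 and O9; at the saddle point these reacting atoms form a ring of six atoms. The ketone group and the three remaining ring methylene groups stand on no list of changing bonds.

What comes out? You get two molecules: formic acid, `[O:7]=[CH:8][OH:9]`, with the former H6 now on O9, and cyclohexenone, `O=C1[CH:1]=[CH:6]CCC1`, whose new carbon-carbon double bond stands next to the ketone carbon, with C1 and C6 each bearing one hydrogen.

Gas phase, electronic energies, barriers from the reactant at its lowest located minimum; the geometries come from B3LYP-D3(BJ)/def2-SVP. Between B3LYP/def2-SVP and B3LYP-D3(BJ)/def2-SVP this step's barrier moves by -1.5 kcal/mol: from 50.2 kcal/mol to 48.7 kcal/mol. Among the 48 steps of its class computed alike the median move is -0.4 kcal/mol; between -1.2 kcal/mol and +0.4 kcal/mol lie eight of ten: this step lies under the lower end of that span. The class's median move, -0.4 kcal/mol, is small: what counts on a next step of this class computed alike is the allowance: the barrier at B3LYP/def2-SVP with the median added came within 0.8 kcal/mol of the barrier at B3LYP-D3(BJ)/def2-SVP in eight of ten or more of these steps. Tried on this step: 49.8 kcal/mol expected, 48.7 kcal/mol found at B3LYP-D3(BJ)/def2-SVP: off by 1.1 kcal/mol, outside the allowance.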